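The one bond that has to be made in `C/[N:2]=[C:5](\C(F)(F)F)[CH-:8][N+:3]#[C:7]C#N>>C[n:2]1[c:5](C(F)(F)F)[cH:8][n:3][c:7]1C#N` is C7-N2, and no bond has to be broken. The step drawn here, read from left to right, is a ring closure of a C-imidoyl nitrile ylide to an imidazole. The reactant is an open chain whose reacting atoms are bonded in the sequence N2, C5, C8, N3, C7. N2 carries a methyl group and is joined to C5 by a double bond. C5 carries the trifluoromethyl group and is joined by a single bond to C8, a carbon with one hydrogen and the formal negative charge. C8 is bonded to N3, which holds the formal positive charge and is joined to C7 by a triple bond. C7, at the other end of the chain, carries the cyano group. The new bond C7-N2 joins the two ends of this chain. C5-N2 drops to a single bond, C8-C5 rises to a double bond, and C7-N3 drops from a triple to a double bond. The product is a neutral five-membered ring, whose N2 now bears three single bonds: to the methyl group, to C5 and to C7. Both barriers count from the reactant at its lowest located minimum, at B3LYP-D3(BJ)/def2-SVP, with geometries and harmonic frequencies of that level, as an ideal gas at 298.15 K and 1 atm; in this class one molecule passes through the saddle point. From electronic to Gibbs free energy a barrier adds three changes: zero-point energy, thermal enthalpy, and entropy times minus the temperature. This step has an electronic barrier of 1.3 kcal/mol; in free energy it stands at 1.9 kcal/mol: a correction of +0.6 kcal/mol. By itself the entropy term is +1.3 kcal/mol: on one molecule's way to the saddle point, translation and nearly all rotation stay as they were. Four in five of 77 counted steps of the class show a correction from +0.1 kcal/mol to +1.2 kcal/mol, median +0.6 kcal/mol; this step's correction lies inside that range. An estimate for a further step of the class: its electronic barrier and 0.6 kcal/mol on top, give or take 0.6 kcal/mol; at least four counted steps in five bear that out. Here: 1.3 kcal/mol plus 0.6 kcal/mol makes 1.9 kcal/mol, against 1.9 kcal/mol computed: 0.0 kcal/mol apart, inside the margin.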